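This case opens at the ring junction of `c1ccc2[c:6]([c:3](-[c:2]3[cH:1]cc(OCC(O)=O)c(Cl)[c:5]3[Cl:9])[n:7]s2)[cH:8]1`. Of the four atoms beside the axis, N7 is bare, C6 belongs to a fused ring, C1 bears a hydrogen and C5 bears a chlorine. The moving part is the bond C3-C2, which joins the chlorinated benzene ring to the five-membered ring of the fused sulfur-nitrogen system. What happens here is a biaryl-type turn through the plane. The ether chain and its acid sit on the far side of the benzene ring. The origin of the energies and coordinates is OrbMol v2, a neural network potential.

The forecaster judged the start clearly twisted, with the chlorine on C5 on one side and, on the other, C6, whose ring-fusion neighbour held H8 towards the bond. In the flat form, the forecaster saw both contacts arise at once: H1 met H8 much as in a planar biphenyl, eased somewhat by the wider outward angles of the five-membered ring, while the chlorine on C5 faced N7. The bare nitrogen seemed a far milder steric partner than a carbon-hydrogen group, although its lone pair repelled the electron-rich chlorine inside the sum of their sizes. Regained conjugation between the rings was taken to offset a little of the cost, and widened angles with slight out-of-plane bending were thought to relieve still more. The forecaster therefore settled on a moderate barrier, above that of a simple biphenyl. The remote groups counted for little, apart from buttressing the chlorine on C5 and stiffening it slightly. The lone chlorine, set against the peri-like hydrogen opposite, suggested a distinct twist in the minimum.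

The calculation then followed the turn from the first minimum to the second. At the saddle point C6 faces C1 and N7 faces C5. The torsion angle C6-C3-C2-C5 is 180° at the saddle. The angle between the two ring planes reads 0° at the saddle, against about 65° in the first minimum and about 70° in the second minimum. On the twist at the start the forecaster offered 55°, which is about 10° too narrow. Attention next goes to the contacts at that point. Where C6 passes C1, the nearest approach is H8···H1 at 1.68 Å. Where N7 passes C5, the nearest approach is N7···Cl9 at 2.81 Å. The ring frame and the axis complete the geometric account. At the saddle point the angle C3-C2-C1 comes to 120°; it is 119° in the first minimum and 119° in the second minimum. C3-C2 is 1.48 Å in the first minimum, 1.49 Å in the transition structure and 1.48 Å in the second minimum. The potential aims to copy ωB97M-V in def2-TZVPD. The energies come next. Numbers mean gas-phase electronic energy, measured from the starting minimum, except where stated. The passage from the first minimum costs a barrier of 11.3 kcal/mol in electronic energy. The path began from one initial conformer. For the barrier in electronic energy the forecast was 6.0 kcal/mol, 5.3 kcal/mol too low. The thermal treatment returns 11.9 kcal/mol as the free energy of activation at 298 K (Grimme's treatment of low modes). The second minimum sits 1.2 kcal/mol above the first in electronic energy. The free energy of the step at 298 K comes to 0.8 kcal/mol. The same profile gives 10.1 kcal/mol in electronic energy for the reverse step. Only this passage was computed, not the one that brings C6 past C5.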